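Notes to self, for when I come back to this step. Start at the reactant end of the path, where the two molecules are still apart and no bond has started to change: `O=c1o[cH:6][cH:8][cH:7][c:9]1C(F)(F)F` and `OC[C:1]#[CH:4]`. The whole reaction, labels on, runs `O=c1o[cH:6][cH:8][cH:7][c:9]1C(F)(F)F.OC[C:1]#[CH:4]>>O=C1O[C@H:6]2[CH:8]=[CH:7][C@:9]1(C(F)(F)F)[C:1](CO)=[CH:4]2`. As drawn, from left to right, this step is a Diels-Alder reaction of a 2-pyrone with an alkyne.

The pyrone first. Its ring has six atoms, one oxygen and five carbons. Walk round it from the ring oxygen: on one side sits the lactone carbonyl carbon, on the other side C6, then come C8, C7 and C9, and C9 closes back onto the carbonyl carbon. C6, C8 and C7 each bear one hydrogen. C9 bears no hydrogen; it carries the trifluoromethyl group. So the two reacting ends of the ring are unlike as drawn. C6 has a hydrogen on it and the ring oxygen next to it. C9 has the trifluoromethyl group on it and the carbonyl carbon next to it.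

Now the alkyne. Its two triple-bonded carbons are C1 and C4. C4 is the terminal one and bears a single hydrogen. C1 bears the hydroxymethyl group.

Two bonds form: C9-C1 and C6-C4. That joins the carbon with the trifluoromethyl group to the carbon with the hydroxymethyl group, and joins the carbon next to the ring oxygen to the terminal alkyne carbon. No bond breaks as drawn; the other changes are changes of order. C9-C7 drops to a single bond, C8-C6 drops to a single bond, and C7-C8 rises to a double bond. C1-C4, triple in the alkyne, is drawn double in the product.

The product is bicyclic. C6 and C9 are the bridgeheads, and three bridges of two atoms each link them: C8 and C7 with their double bond, C4 and C1 with theirs, and the ring oxygen with the carbonyl carbon. C9 now has four carbon neighbours, and C6 keeps its hydrogen and its oxygen. Both are stereocentres as drawn.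

So, the question for the path: how far have C9-C1 and C6-C4 come at the saddle point, and where does this step stand among its like?

At B3LYP-D3(BJ)/def2-SVP in the gas phase: electronic energies, counted from the complex of the two partners; a bond's progress is the share made of its change in Wiberg bond order between the path's two ends. This step's barrier is 24.6 kcal/mol and its reaction energy -32.2 kcal/mol. The saddle point has C9-C1 at 2.48 Å (bond order 0.25) and C6-C4 at 2.06 Å (bond order 0.42). 34%: so far, on the mean, the two forming bonds have come at the saddle point; over 375 steps of the class, computed alike, the median is 33%, and the middle eight tenths run from 31% to 34%: this step lies at the upper edge of that span, within a point of its end. Up to a reaction energy of -32.2 kcal/mol, their median, these steps make up the more downhill half, with saddle points at a median of 32%; the other half at 34%: in this class the bonds have come less far at the saddle points of the more downhill steps; this step is of the more downhill half. Its class beside two others computed alike, in the order of their median reaction energies; each gives that median and the median of how far the bonds have come at the saddle points: a Diels-Alder reaction with an alkyne as the dienophile, 78 steps: -54.9 kcal/mol, 29%; this step's class, 375 steps: -32.2 kcal/mol, 33%; a loss of carbon monoxide from a pyrrole-2,3-dione to an imidoylketene, 227 steps: +38.0 kcal/mol, 74%. On a next step of this step's class allow for 2 points to either side of the class's median: eight of ten or more of its steps lie within that; less far the more downhill that next step is. At the more reliable ωB97M-V/def2-TZVP the median reaction energy for the loss of carbon monoxide from a pyrrole-2,3-dione to an imidoylketene would be about +29 kcal/mol in place of +38.0 kcal/mol.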